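Look at the reaction as drawn, and at what stands on each reacting atom: `C[C:6]#[N+:9][N-:4]c1ccccc1.C[C:1]#[C:2]C=O>>C[c:6]1[n:9][n:4](-c2ccccc2)[c:2](C=O)[c:1]1C`. As drawn, from left to right, this step is a 1,3-dipolar cycloaddition of a nitrile imine to an alkyne.

What do you have on the left? Two molecules. The nitrile imine is an open chain that runs from C6 through N9 to N4. C6 bears a methyl group and is joined to N9 by a triple bond. N9 carries a formal positive charge and bears no substituent. N4 carries a formal negative charge and bears a phenyl ring. The alkyne is a small chain with a triple bond between C1 and C2. C1 bears a methyl group, and C2 bears an aldehyde group.

And on the right? You find one molecule, a pyrazole: a five-membered ring with two neighbouring nitrogens and no formal charges. Count where its ring atoms come from: three from the nitrile imine and two from the alkyne.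

Which bonds are new? C6-C1 forms, joining the two carbons that bear the methyl groups. N4-C2 forms, joining the nitrogen that bears the phenyl ring to the carbon that bears the aldehyde group.

Which bonds are gone? As drawn, no bond breaks outright, and no atom leaves either partner. In a drawing of the ring with localised bonds, C6-N9 drops to a double bond, and C1-C2 drops to a double bond as well.

The energies are electronic, in the gas phase; a reaction energy is the difference between the separate, relaxed molecules of the two sides; the geometries come from B3LYP-D3(BJ)/def2-SVP and stay the same at both levels. The reaction energy of this step is -97.7 kcal/mol at B3LYP/def2-SVP, -106.9 kcal/mol at B3LYP-D3(BJ)/def2-SVP: a shift of -9.2 kcal/mol. In this class, with 384 steps counted, the shift has its median at -7.7 kcal/mol; -9.7 kcal/mol to -5.3 kcal/mol holds eight of ten; among those counted, this step lies inside that span. For a further step of this class, the reaction energy at B3LYP-D3(BJ)/def2-SVP is estimated as the one at B3LYP/def2-SVP less 7.7 kcal/mol, with a margin of 2.4 kcal/mol (how far the span above reaches from its median); such a margin covers the move from one level to the other and says nothing of the error left at the second. Worked on this step, -97.7 kcal/mol less 7.7 kcal/mol makes -105.4 kcal/mol; at B3LYP-D3(BJ)/def2-SVP the calculation gives -106.9 kcal/mol, a gap of 1.5 kcal/mol, inside the margin.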